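`C/[N:9]=[C:2](\c1ccccc1F)[N:8]=[N+:5]=[N-:7]`

One new bond has to be made, N9-N7, and none has to be broken outright. The other changes are changes of order among the same atoms: C2-N8 gains double-bond character, N9-C2 and N8-N5 drop to single bonds, and N5-N7, the double bond at the open end of the nitrogen chain, becomes a bond inside the ring.

The starting molecule is `C/[N:9]=[C:2](\c1ccccc1F)[N:8]=[N+:5]=[N-:7]`. Its centre is C2, a carbon with three neighbours: N9, joined to it by a double bond as drawn; N8, joined to it by a single bond; and a carbon of a phenyl ring. That six-membered ring carries a fluorine on the carbon next to the point of attachment to C2. N9 carries a methyl group and no other substituent. N8 opens a chain of three nitrogen atoms, N8, N5 and N7, drawn with double bonds between neighbours, a formal positive charge on N5 and a formal negative charge on N7. N7 is the terminal atom of that chain and bears no substituent. Along the drawn skeleton, N9 and N7 are separated by C2, N8 and N5.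

The product is `C[n:9]1[c:2](-c2ccccc2F)[n:8][n:5][n:7]1`, a five-membered ring of one carbon and four nitrogen atoms, drawn with no formal charges. No atom leaves and none arrives, and the two structures are isomers. Its ring runs from N9 through C2, N8, N5 and N7 and back to N9. The methyl group stays on N9, now a ring atom bonded to C2 and N7. The fluorophenyl group stays on C2, the one ring carbon, which stands between N9 and N8. N8, N5 and N7 are ring atoms that bear no substituent.

As drawn, this reaction is an azide-tetrazole ring closure; a card of that class is counted over 34 such reactions that we have computed ourselves, each with a path that joins its two ends; all of them start from an N-methylimidoyl azide. A barrier counts from the minimum at the reactant end of the path; all energies are electronic, at ωB97M-V/def2-TZVP//B3LYP-D3(BJ)/def2-SVP in the gas phase. From 13.6 kcal/mol to 14.0 kcal/mol run the middle eight tenths of the card's barriers; the median of all is 13.8 kcal/mol. As an estimate for a member left out, the median of the others has a mean absolute error of 0.2 kcal/mol; for 100% of the members it lies within two kcal/mol. Made without this reaction, the estimate is 13.8 kcal/mol. Computed for this reaction itself, the barrier is 14.0 kcal/mol. Against the card's middle eight tenths this barrier lies at the span's upper edge. At 0.2 kcal/mol too low, the estimate's miss is about as large as the card's mean error of 0.2 kcal/mol. At the saddle point, N9-N7: between 2.18 Å and 2.20 Å in eight of ten of the card's reactions, 2.19 Å by the card's estimate, 2.19 Å in the calculation. The saddle point is early, judged by how far the bond changes have come.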